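`C=C[CH2:9][N:4]1[C@H:1]([CH3:5])[CH2:7][O:6][C@@H:2]([O:3]C[C@@]23C[C@@H]4[C@H](C)CC[C@H]4[C@@]4(C=O)C[C@@H]2C=C(C(C)C)[C@@]34C(=O)O)[CH2:8]1`

The source of both geometries and energies is the neural network potential OrbMol v2.

Start at the far end of the drawing, at the carboxylic acid on the carbocyclic cage. The quaternary carbon holding that acid has three cage neighbours worth reading. The first is a quaternary carbon with an aldehyde, the second is an alkene carbon with an isopropyl group, and the third is a quaternary carbon with a methylene arm. A methyl group hangs on a ring carbon further along the cage.

Follow the methylene arm out of the cage. It leads to O3, and O3 lands on C2, an acetal carbon that also holds ring oxygen O6. From here the ring reads C8-C2-O6-C7-C1-N4, and the N4-C8 bond closes it. C7 and C8 are plain methylenes. C1 carries methyl C5, and N4 carries an allyl group through C9. C1 and C2 are stereocentres, and the drawing fixes both.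

The motion is a morpholine ring leaving its chair.

Three groups sit on this ring, and the whole cage hangs from it through O3. Which way do O3, C5 and C9 point at the start?

O3 on C2 is equatorial, C5 on C1 is equatorial and C9 on N4 is axial in the starting chair. Which chair does the walk leave from? The path starts from this chair, which need not be the lower one. Where does the ring go from there? The two minima are a chair and a twist-boat.

How far does the ring pucker along the way? The total pucker of the ring moves from 0.56 Å through 0.53 Å at the top to 0.71 Å. What happens at N4, the ring atom bearing the allyl group? The total of the bond angles around N4 moves from about 340° through 335° at the top to about 335°.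

What does the step cost?

Gas-phase electronic energy is meant, counted from the first minimum, except where stated. The ring climbs a barrier of 5.5 kcal/mol in electronic energy, and the same climb comes to a barrier of 5.7 kcal/mol in free energy at 298 K, low modes after Grimme.

The path was traced from a single initial conformer.

Where does the step finish? The end lies 2.4 kcal/mol above the start in electronic energy. In free energy at 298 K the end lies at 2.7 kcal/mol against the start.

The potential was trained to match ωB97M-V with def2-TZVPD.

From its end point, the ring faces a return barrier of 3.1 kcal/mol in electronic energy.

The opposite chair lies beyond this step and was not calculated.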